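`CS(=O)(=O)[N:3]=[N+:7]=[N-:6].C[C:2](C)=[CH:1][N+](=O)[O-]`

Two bonds have to be made here, N3-C1 and N6-C2, and the step as drawn is `CS(=O)(=O)[N:3]=[N+:7]=[N-:6].C[C:2](C)=[CH:1][N+](=O)[O-]>>CS(=O)(=O)[N:3]1[N:7]=[N:6][C:2](C)(C)[C@H:1]1[N+](=O)[O-]`. Nothing breaks outright in the drawing. C1-C2 drops to a single bond, and N3-N7 drops to a single bond. As drawn, from left to right, this step is a 1,3-dipolar cycloaddition of an azide to an alkene.

Take the two partners one at a time. The azide `CS(=O)(=O)[N:3]=[N+:7]=[N-:6]` is a chain of three nitrogens: N3 carries the methylsulfonyl group, N7 stands in the middle with the formal plus charge, and N6 is the open end with the formal minus charge. The alkene `C[C:2](C)=[CH:1][N+](=O)[O-]` has two different ends: C1 carries the nitro group and one hydrogen, and C2 carries two methyl groups. The new bonds pair the ends of one partner with the ends of the other: N3 goes to the nitro carbon C1, and N6 goes to the dimethyl carbon C2. N7 takes part in no new bond and stays between N3 and N6. The drawn product `CC1(C)N=NN(S(C)(=O)=O)[C@@H]1[N+](=O)[O-]` is a five-membered ring of three nitrogens and two carbons, with the methylsulfonyl group still on a ring nitrogen and the nitro group still on a ring carbon. Every atom of the two partners is kept in it.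

Two conventions come ahead of the numbers. Energies are given in electronic energy at B3LYP-D3(BJ)/def2-SVP in the gas phase and a barrier is counted from the complex of the two partners, unless something else is named. By bond order is meant the Wiberg bond order in the IAO basis.

A chemist planning this step asks where the top of the path lies and what it costs. Where does the transition state lie? The transition state comes at 46% of the stretch of the path in which the bonds change. The atoms to watch there are N3 with C1 and N6 with C2: once 46% of the stretch of the path in which the bonds change lies behind, the electronic energy at B3LYP-D3(BJ)/def2-SVP in the gas phase has come to 27.2 kcal/mol above the complex of the two partners; N3-C1 measures 2.09 Å (bond order 0.37), N6-C2 measures 2.02 Å (0.43).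

How high is the barrier? In the calculation the climb comes out as a barrier of 27.2 kcal/mol at B3LYP-D3(BJ)/def2-SVP in the gas phase, in electronic energy, above the complex of the two partners. Beside it stands a barrier of 30.4 kcal/mol at ωB97M-V/def2-TZVP//B3LYP-D3(BJ)/def2-SVP in the gas phase, in electronic energy, above the complex of the two partners.

How far have the two forming bonds come at the transition state? The two forming bonds have made 40% of their change in bond order at the transition state, on average: by that measure (under 40% early, over 60% late) it is central; where it lies on the way, in per cent of the stretch, is another measure. The path has a single stage.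

C1 still carries the nitro group, and C2 its two methyl groups. Then look once more at N3, C1, N6 and C2: once 76% of the stretch of the path in which the bonds change lies behind, the electronic energy at B3LYP-D3(BJ)/def2-SVP in the gas phase has come to 14.7 kcal/mol above the complex of the two partners; N3-C1 measures 1.79 Å (bond order 0.74), N6-C2 measures 1.71 Å (0.78). At 76% of that stretch the path is not yet at its end: the energy there lies 31.7 kcal/mol above the minimum at the product end of the path. The step has a reaction energy of -17.0 kcal/mol at B3LYP-D3(BJ)/def2-SVP in the gas phase, in electronic energy, between the minima at the two ends of the path. With the geometries unchanged, a better level, ωB97M-V/def2-TZVP, gives this step a reaction energy of -25.4 kcal/mol.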